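The forecaster had the drawn structures, the list of bonds that change, the level and the medium, and it saw no number from the calculation. The reaction as drawn is `C=C(c1ccccn1)/[CH:7]=[CH:6]\[CH:5]=[CH:9]/[CH3:4]>>C=C(c1ccccn1)[CH2:7]/[CH:6]=[CH:5]\[CH:9]=[CH2:4]`. As drawn, from left to right, this step is a [1,5]-sigmatropic hydrogen shift.

The drawing alone settles the connectivity. H4 sits on the methyl carbon C4 in the reactant and on C7 in the product, and the chain between these two atoms runs C4, C9, C5, C6, C7. C7 is attached to the carbon that bears the pyridine ring and a methylene end. In the reactant the chain has double bonds at C7-C6 and C5-C9. In the product C7 is a saturated carbon carrying the former H4, C5-C6 rises to a double bond, and so does C4-C9, which makes C4 a terminal methylene carbon. C6-C7 and C9-C5 drop to single bonds.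

The forecaster reasoned that the hydrogen has to be shared by two carbons in a geometry far from ideal for either bond. It thought that this sharing is what makes the barrier of such a shift intrinsically high. The extended conjugation should ease that only modestly, and zero-point energy should take a further amount off a hydrogen-transfer barrier. The forecaster reasoned that the pyridyl-bearing alkene loses its conjugation to the diene, so it expected the step to run mildly uphill. A slight shift of the transition state toward the product side should follow from that. The migrating hydrogen was expected to sit nearly midway between C4 and C7, with the forming bond slightly longer than the breaking one. The forecaster concluded that the transition state would be central.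

For all the energies that come next, unless the sentence names something else, read every energy as electronic energy with zero-point energy at ωB97M-V/def2-TZVP on geometries from B3LYP-D3(BJ)/def2-SVP in the gas phase and every barrier as measured from the reactant at its lowest located minimum. The climb from the reactant comes out as a 36.6 kcal/mol barrier above the reactant at its lowest located minimum, in electronic energy with zero-point energy at ωB97M-V/def2-TZVP//B3LYP-D3(BJ)/def2-SVP in the gas phase. The blind forecast of 33.0 kcal/mol for the barrier in electronic energy with zero-point energy above the reactant at its lowest located minimum at ωB97M-V/def2-TZVP//B3LYP-D3(BJ)/def2-SVP in the gas phase lies 3.6 kcal/mol under the calculated value. The step as a whole carries a 0.7 kcal/mol reaction energy between the reactant and the product, each at its lowest located minimum, in electronic energy with zero-point energy at ωB97M-V/def2-TZVP//B3LYP-D3(BJ)/def2-SVP in the gas phase. The saddle point itself has a single imaginary frequency of 1545i cm-1.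

The geometry of the migrating hydrogen comes next. The two ends of the path have H4-C4 at 1.10 Å at the reactant end of the path and H4-C7 at 1.10 Å at the product end of the path. The optimised saddle point has H4-C7 at 1.46 Å at the transition state. The forecast of 1.46 Å for H4-C7 is exactly the calculated value and counts as a hit. Its partner in the transfer stands at H4-C4 at 1.43 Å. The forecast of 1.40 Å for H4-C4 is 0.03 Å shorter than the calculated value and counts as a hit.

Bond orders take up the same atoms, and the bond orders are of Wiberg's kind, in the IAO basis and the charges are IAO charges, at B3LYP-D3(BJ)/def2-SVP. Around the migrating hydrogen the computed structure has an H4-C7 bond order of 0.43 at the transition state and an H4-C4 bond order of 0.46. The chain carries a C4-C9 bond order of 1.42 and a C5-C6 bond order of 1.52. Its other two links show a C9-C5 bond order of 1.40 and a C6-C7 bond order of 1.30. For the end carbons, the calculation pairs C4 with a charge of -0.39 e at the reactant end of the path with C4 with a charge of -0.34 e at the transition state. It likewise pairs C7 with a charge of -0.13 e at the reactant end of the path with C7 with a charge of -0.20 e at the transition state.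

The path has a single stage, and along the path H4-C4 and H4-C7 change together. H4-C7 has made 47% of its change in bond order at the transition state, and H4-C4 has made 51% of its change in bond order. On average the two forming and breaking bonds stand at 49% of their change in bond order. On the position of the saddle point along the path, the blind forecast that the transition state would be central holds: the transition state is central.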